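`Br/[CH:9]=[CH:7]/[CH:2]=[CH2:6].O=C(C(F)(F)F)[CH:5]=[CH2:8]>>O=C(C(F)(F)F)[C@@H:5]1[C@H:9](Br)[CH:7]=[CH:2][CH2:6][CH2:8]1`

`C/[CH:9]=[CH:7]/[CH:2]=[CH2:6].O=C(C(F)(F)F)[CH:5]=[CH2:8]>>C[C@@H:9]1[CH:7]=[CH:2][CH2:6][CH2:8][C@@H:5]1C(=O)C(F)(F)F`

As drawn, from left to right, either reaction is a Diels-Alder reaction.

One change separates the two structures: the bromo member has a bromine atom on C9, and the methyl member has a methyl group there. Everything else in the drawings is shared. Each diene is a four-carbon chain, C6, C2, C7, C9, with double bonds C6-C2 and C7-C9 and a methylene end at C6. The substituted end is C9, and the varied group sits directly on it, on an atom that gains a bond. The dienophile is the same molecule in both reactions, a vinyl ketone: C8 is a methylene end, doubly bonded to C5, and C5 carries the trifluoroacetyl group through its carbonyl carbon. Two new carbon-carbon bonds form, C6-C8 and C9-C5. As drawn, no bond breaks. In the same step, C6-C2 drops to a single bond, C7-C9 drops to a single bond, C8-C5 drops to a single bond, and C2-C7 rises to a double bond. Each product is a cyclohexene, a six-membered carbon ring running C5, C9, C7, C2, C6, C8, with its one double bond at C2-C7. The neighbouring ring atoms C9 and C5 are stereocentres: C9 bears the bromine atom or the methyl group, and C5 bears the trifluoroacetyl group.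

Gaps of 1.0 kcal/mol or less are left uncalled; no structure is optimised anew for either level: the geometries are those of B3LYP-D3(BJ)/def2-SVP; the kind of energy and the medium stay the same throughout: electronic energy, in the gas phase; for either member a barrier is the height above the separated molecules.

At B3LYP-D3(BJ)/def2-SVP one finds a barrier of 4.9 kcal/mol for the bromo member and of 2.7 kcal/mol for the methyl member: the methyl member has the lower one, by 2.2 kcal/mol.

The barriers at ωB97M-V/def2-TZVP are 12.9 kcal/mol for the bromo member and 10.8 kcal/mol for the methyl member; the gap is 2.1 kcal/mol, and the lower barrier is the methyl member's.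

The bromo member's barrier moves by +8.0 kcal/mol from B3LYP-D3(BJ)/def2-SVP to ωB97M-V/def2-TZVP, the methyl member's by +8.1 kcal/mol: the gap (the methyl member's barrier less the bromo member's) goes from -2.2 kcal/mol to -2.1 kcal/mol and so moves by 0.1 kcal/mol.

Across 3,504 counted pairs of 3,747 reactions in this class, barriers move by 6.8 kcal/mol in the median, gaps by 0.4 kcal/mol, each taken without its sign; in eight of ten pairs the gap moves by 0.8 kcal/mol at most; where the gap is called at B3LYP-D3(BJ)/def2-SVP, in 2,050 pairs, the order holds at ωB97M-V/def2-TZVP in 1,708, turns in 3 and is too close to call in 339; this pair is one of those counted.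

For a further pair of this class, the gap at ωB97M-V/def2-TZVP is usually found within 0.8 kcal/mol of the gap at B3LYP-D3(BJ)/def2-SVP; a barrier by itself moves by 6.8 kcal/mol in the median, at least twice as far as a gap (0.4 kcal/mol); how true either level is lies outside these numbers.

This pair's gap moves by 0.1 kcal/mol, within the 0.8 kcal/mol that eight of ten keep; the methyl member has the lower barrier at B3LYP-D3(BJ)/def2-SVP and at ωB97M-V/def2-TZVP alike: the order holds.

How often such an estimate holds was counted on some computed cases of the class; for further cases it may hold less often.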